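`O=C(O)[C@H]1CCCN(CCN/[N:6]=[CH:7]/[c:13]2[cH:4]cc[cH:9][c:5]2-[c:3]2[c:2]([F:1])cc(F)c[c:11]2[F:8])C1`

The part that moves is the bond C5-C3, which links a benzene ring carrying a hydrazone arm to a trifluorinated benzene ring in `O=C(O)[C@H]1CCCN(CCN/[N:6]=[CH:7]/[c:13]2[cH:4]cc[cH:9][c:5]2-[c:3]2[c:2]([F:1])cc(F)c[c:11]2[F:8])C1`. A piperidine ring bearing a carboxylic acid hangs from the far end of that arm. No bond forms or breaks: this is the passage of two linked aromatic rings through one plane. Around C5-C3, C2 bears a fluorine, C11 bears a fluorine, C13 bears an alkene or imine carbon and C9 bears a hydrogen. The coordinates and energies stem from a neural network potential named OrbMol v2. Going through the plane brings C13 past C11 and C9 past C2.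

The forecaster read the link as a biaryl occupied at all ortho positions but one and judged that the rings began well twisted, with some conjugation across the bond holding them away from a perpendicular geometry. Attraction between the imine hydrogen H7 and the fluorines seemed a minor matter. In the flat form the forecaster saw two contacts at once: a mild one between H9 and the fluorine on C2, and a serious one between the imine carbon on C13 and the fluorine on C11. The forecaster reasoned that the imine arm could relieve the second by rotating out of its ring plane, at the price of some conjugation, while both rings bent and splayed their outer bonds. Fluorine seemed too small to lock the axis, yet a carbon substituent in place of a hydrogen promised a barrier clearly above that of a biaryl carrying only fluorines and hydrogens at those positions. After allowing for this relaxation, the forecaster settled on a moderate figure. The flexible amino acid tail was expected to stay remote and play no part.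

The calculation then followed the turn from minimum to minimum. The potential imitates ωB97M-V with def2-TZVPD. The twist about C5-C3 is about 65° in the form it leaves, 6° at the saddle point and about 65° in the form it reaches. The guess of 62° for the twist at the start was about 3° too narrow. The torsion angle C13-C5-C3-C2 measures 172° in the transition structure. The contacts at the saddle point read as follows. Where C13 passes C11, the nearest approach is H7···F8 at 2.17 Å. Where C9 passes C2, the nearest approach is H9···F1 at 1.90 Å. A turn about C7-C13 comes with the motion. The skeleton gives way at the axis as well. The angle C13-C5-C3 moves from 121° in the form it leaves to 128° at the transition state and to 122° in the form it reaches. C5-C3 runs from 1.49 Å in the form it leaves to 1.52 Å in the transition structure and to 1.49 Å in the form it reaches. Energies are gas-phase electronic energy, counted from the starting minimum. The turn demands a climb of 24.1 kcal/mol to the saddle point. A single initial conformer stands behind the barrier. On the barrier the forecaster said 13.0 kcal/mol, which is 11.1 kcal/mol too low. Counted from the start, the final form is 2.1 kcal/mol higher, which leaves 22.0 kcal/mol for the reverse step. A second flat form, C13 beside C2, was left out.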